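What sits on the reacting atoms as drawn in `[CH:3]#[N+:7][NH-:8].CC(=O)N(C)[CH:9]=[CH2:6]>>CC(=O)N(C)[C@H:9]1[NH:8][N:7]=[CH:3][CH2:6]1`? As drawn, from left to right, this step is a 1,3-dipolar cycloaddition of a nitrile imine to an alkene.

In `[CH:3]#[N+:7][NH-:8]` there is no substituent beyond hydrogen. C3 carries one hydrogen and a triple bond to N7. N7 bears the formal positive charge and no hydrogen. N8, joined to N7, bears the formal negative charge and one hydrogen.

In `CC(=O)N(C)[CH:9]=[CH2:6]` the two alkene carbons differ. C9 bears one hydrogen and the amide nitrogen, and that nitrogen carries a methyl group and an acetyl group. C6 is the methylene end, with two hydrogens and no substituent.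

Which atoms become joined? C3 bonds to C6, so the carbon end of the nitrile imine meets the methylene end of the alkene. N8 bonds to C9, so the nitrogen end of the nitrile imine meets the carbon that bears the amide nitrogen. Two bonds form: C3-C6 and N8-C9. At the saddle point, the reacting atoms C3, N7, N8, C9 and C6 form a ring of five atoms.

What becomes of the multiple bonds? C6-C9, the double bond of the alkene, drops to a single bond. C3-N7 is drawn as a triple bond in the reactant and as a double bond in the product.

What is new in the product? `CC(=O)N(C)[C@H:9]1[NH:8][N:7]=[CH:3][CH2:6]1` holds a five-membered ring with two nitrogens side by side, and it has no formal charges. C9 is now a stereocentre that bears the amide nitrogen, one hydrogen, N8 and C6. C6 is a ring methylene, and C3 keeps its one hydrogen.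

Electronic energies in the gas phase, barriers from the separated molecules; both levels on geometries from B3LYP-D3(BJ)/def2-SVP. This step's barrier is 2.6 kcal/mol at B3LYP-D3(BJ)/def2-SVP and 5.0 kcal/mol at B3LYP-D3(BJ)/def2-TZVP: it moves by +2.4 kcal/mol. Its class, 173 steps computed alike, has a median of +2.6 kcal/mol for that change, with eight of ten from +2.1 kcal/mol to +3.9 kcal/mol: this step lies inside that span. In eight of ten or more of these steps the class's median, added to the barrier at B3LYP-D3(BJ)/def2-SVP, gave the barrier at B3LYP-D3(BJ)/def2-TZVP to within 1.3 kcal/mol: on a next step of the class computed alike allow for that much. For this step too the sum came within the allowance: 5.2 kcal/mol, 0.2 kcal/mol from its barrier at B3LYP-D3(BJ)/def2-TZVP.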